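`CC[C:6]#[N+:3][N-:7]C.CS[C:9]#[C:5]C>>CC[c:6]1[n:3][n:7](C)[c:5](C)[c:9]1SC`

`CC[C:6]#[N+:3][N-:7]C.C[C:5]#[C:9]CO>>CC[c:6]1[n:3][n:7](C)[c:5](C)[c:9]1CO`

The two reactions drawn here belong to one class: read from left to right, each is a 1,3-dipolar cycloaddition of a nitrile imine to an alkyne.

The single change between the two structures lies on the alkyne: C9 carries a methylthio group in the methylthio member and a hydroxymethyl group in the hydroxymethyl member. C9 is itself a reacting atom, one that gains a bond. In the methylthio member the sulfur atom of the group is bonded directly to C9; in the hydroxymethyl member a methylene carbon stands between C9 and the oxygen atom. The other partner is the same molecule in both reactions, a nitrile imine whose chain runs from C6, which bears an ethyl group, through N3, with the formal positive charge, to N7, which bears a methyl group and the formal negative charge. Each alkyne has a methyl group on C5. In both reactions two bonds form, C6-C9 and N7-C5, and no bond breaks. C9-C5, drawn triple in the alkyne, and C6-N3, drawn triple in the nitrile imine, both end up as ring bonds. Each product is a pyrazole whose ring of five atoms holds C6, N3, N7, C5 and C9, and every substituent stays on its atom.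

All barriers here are electronic energies from one level, B3LYP-D3(BJ)/def2-SVP; a barrier means, for both members, the height above the separated molecules; gaps of 1.0 kcal/mol or less are left uncalled; each structure is the one optimised in the gas phase, with the solvent model added by a single-point calculation.

In the gas phase one finds a barrier of 2.5 kcal/mol for the methylthio member and of 4.3 kcal/mol for the hydroxymethyl member; the gap is 1.8 kcal/mol, and the lower barrier is the methylthio member's.

In a conductor-like polarizable continuum model of toluene, the methylthio member has a barrier of 3.8 kcal/mol and the hydroxymethyl member one of 5.4 kcal/mol, a gap of 1.6 kcal/mol with the methylthio member as the lower.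

Between the gas phase and the conductor-like model of toluene the two barriers move by +1.3 kcal/mol (the methylthio member) and +1.1 kcal/mol (the hydroxymethyl member): the gap (the hydroxymethyl member's barrier less the methylthio member's) goes from +1.8 kcal/mol to +1.6 kcal/mol and so moves by 0.2 kcal/mol.

Taking the counted pairs of the class together, 83 pairs of 97 reactions, the same change of medium moves a barrier by 1.2 kcal/mol in the median and a pair's gap by 0.2 kcal/mol, sizes without sign; eight of ten gaps move by 0.4 kcal/mol or less; of the 36 pairs with a called gap in the gas phase the order is the same in the conductor-like model of toluene for 33, the other way round for none and too close to call for 3; this pair is among those counted.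

When a further pair of the class is taken up, the gap in the conductor-like model of toluene is estimated as the gap in the gas phase, plus or minus 0.4 kcal/mol in eight cases of ten; a single barrier is another matter: its median move, 1.2 kcal/mol, is at least twice the gap's, 0.2 kcal/mol; the 0.4 kcal/mol comes from the spread of the gaps' moves and says nothing of the error of the continuum model.

The gap of this pair moves by 0.2 kcal/mol, which lies within the 0.4 kcal/mol that covers eight cases of ten; and the order stands: the lower barrier is the methylthio member's in the gas phase and in the conductor-like model of toluene.

How often such an estimate holds was counted on some computed cases of the class; for further cases it may hold less often.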